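How do the bonds change in `C[C@@:2]1(c2ccccc2F)[CH:8]=[CH:3][O:9]1>>C/[C:2](c1ccccc1F)=[CH:8]/[CH:3]=[O:9]`, and what barrier does the calculation give for this step?

The one bond that has to break is O9-C2, and no bond has to form between a new pair of atoms. Every other change is a change of order between atoms that are already joined. As drawn, from left to right, this step is a four-electron ring opening of a 2H-oxete.

Let us go round the reactant atom by atom. Its ring has four members: C2 is joined to C8, C8 to C3, C3 to O9, and O9 back to C2. The ring holds one double bond, C3-C8, and C8 and C3 each bear one hydrogen. O9 bears nothing beyond its two single bonds in the ring, one to C2 and one to C3. C2 is the saturated carbon of the ring and its stereocentre, drawn with one definite configuration. Outside the ring it carries a methyl group and an ortho-fluorophenyl group.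

Now the changes. O9-C2 breaks, and the ring opens. C3-C8 drops to a single bond, C8-C2 rises to a double bond, and O9-C3 rises to a double bond. What is new in the product is an open chain: C3, with its hydrogen and O9, is an aldehyde group on C8, and C2 is an alkene carbon that has lost its stereocentre. The new double bond is drawn with a definite geometry, the methyl group and C3 on opposite sides of it and the ortho-fluorophenyl group on the same side as C3. The methyl group and the fluorophenyl ring stay intact.

Barriers from the reactant at its lowest located minimum, in electronic energy, in the gas phase, on geometries optimised at B3LYP-D3(BJ)/def2-SVP. This step's barrier reads 26.4 kcal/mol at B3LYP-D3(BJ)/def2-SVP and 30.9 kcal/mol at ωB97M-V/def2-TZVP, a move by +4.5 kcal/mol. Among the 206 steps of its class computed alike the median move is +3.3 kcal/mol; between +2.5 kcal/mol and +4.7 kcal/mol lie eight of ten: this step lies inside that span. What to allow for on a next step of this class computed alike: 1.4 kcal/mol around the barrier at B3LYP-D3(BJ)/def2-SVP with the class's median added, as in eight of ten or more of these steps. For this step the sum is 29.7 kcal/mol and the barrier at ωB97M-V/def2-TZVP 30.9 kcal/mol: 1.2 kcal/mol apart, within the allowance.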